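Start with what sits on the reacting atoms. In the aldehyde `C[CH:9]=O`, C9 carries a methyl group, the carbonyl oxygen and the hydrogen H9. In the enamine `C/[CH:7]=[CH:1]/N`, C7 carries a methyl group and C1 carries the amino group, and a double bond joins the two carbons. The product is `C[C:9](=O)[CH:7](C)[CH2:1]N`, a ketone with an aminomethyl arm. To get there C9-C7 forms, H9-C1 forms, C9-H9 breaks, and C1-C7 drops to a single bond. The four atoms C9, H9, C1 and C7 make up a ring of four atoms at the transition state.

What would one expect from the structures alone? The forecaster reasoned that the nitrogen lone pair pushes electron density onto C7 and that the carbonyl oxygen makes C9 the natural target. It reasoned that carbon-carbon bond making would build up positive charge at C1 and negative charge at the oxygen. The forecaster thought that such charge separation could not settle into an intermediate without a surrounding medium, so the hydrogen should then slide across to C1 as a hydride. One would therefore expect a single transition state with two distinguishable phases, the carbon-carbon bond and then the hydrogen shift. Within the hydrogen shift, the forecaster expected the old bond to hydrogen to stretch before the new one took shape. The forecaster judged that the transition state should sit about midway, since it would have to carry both a partial carbon-carbon bond and the developed charges. It also expected the unstabilised charges to cost energy, and it guessed a barrier on those grounds.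

Now along the path. Two conventions are needed: energies are given in electronic energy at B3LYP-D3(BJ)/def2-SVP in the gas phase, unless something else is named, and a barrier is counted from the complex of the two partners; and the bond orders are of Wiberg's kind, in the IAO basis. At the reactant end the thing to look at is how the two carbons and the hydrogen stand relative to each other: at 1% of the stretch of the path in which the bonds change the electronic energy at B3LYP-D3(BJ)/def2-SVP in the gas phase is 14.5 kcal/mol above the complex of the two partners, with H9-C1 at 2.33 Å (bond order 0.00), C9-C7 at 2.32 Å (0.15), C9-H9 at 1.13 Å (0.89).

The next thing to ask is where the top of the climb lies. The calculation gives the transition state lies at 63% of the stretch of the path in which the bonds change. On the position: the blind forecast that the transition state would be central holds: judged by how far the bond changes have come, the transition state is central. For the height the calculation gives a barrier of 42.8 kcal/mol in electronic energy above the complex of the two partners at B3LYP-D3(BJ)/def2-SVP in the gas phase. With the second functional on the same geometry it gives a barrier of 44.5 kcal/mol in electronic energy above the complex of the two partners at ωB97M-V/def2-TZVP//B3LYP-D3(BJ)/def2-SVP in the gas phase. On the height: the blind forecast of 33.0 kcal/mol for the barrier in electronic energy above the complex of the two partners at B3LYP-D3(BJ)/def2-SVP in the gas phase came out 9.8 kcal/mol too low.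

Past the top the atom to watch is H9, which sits between its old carbon and its new one. The calculation finds that at 74% of the stretch of the path in which the bonds change the electronic energy at B3LYP-D3(BJ)/def2-SVP in the gas phase is 38.6 kcal/mol above the complex of the two partners, with H9-C1 at 1.55 Å (bond order 0.43), C9-C7 at 1.61 Å (0.84), C9-H9 at 1.40 Å (0.42).

What remains is the sequence of the bond changes. For the carbon-carbon bond against the new bond to hydrogen, along the path C9-C7 changes before H9-C1. For the same bond against the old bond to hydrogen, along the path C9-H9 lags behind C9-C7. On the two bonds to hydrogen: the blind forecast that C9-H9 would change before H9-C1 along the path does not hold: along the path C9-H9 and H9-C1 change together. On the overall shape of the path: the forecast that the path would run in two stages does not hold: along the path the bonds change in one stage.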